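`O=[C:7]1[C@H:8]2[CH:1]=[C:2](C(F)(F)F)[C@@H:4]([O:9]1)[CH:5]=[C:3]2c1ccccn1>>O=[C:7]=[O:9].FC(F)(F)[c:2]1[cH:1][cH:8][c:3](-c2ccccn2)[cH:5][cH:4]1`

`C[C:2]1=[CH:1][C@H:8]2[C:7](=O)[O:9][C@@H:4]1[CH:5]=[C:3]2c1ccccn1>>C[c:2]1[cH:1][cH:8][c:3](-c2ccccn2)[cH:5][cH:4]1.O=[C:7]=[O:9]`

The two reactions shown share their class: either one, taken from left to right as drawn, is a retro-Diels-Alder loss of carbon dioxide from the bicyclic adduct of a 2-pyrone and an alkyne.

Same in both reactions: a six-membered carbocycle of C8, C1, C2, C4, C5 and C3, bridged between C8 and C4 by a lactone link of two atoms, the carbonyl carbon C7 and the ring oxygen O9, with a pyridyl group on C3. That bicyclic molecule is the whole left-hand side of each reaction; C1-C2 and C3-C5 are its two ring double bonds. Each right-hand side has two molecules: carbon dioxide, which holds C7 and O9, and a benzene ring built from the six carbons of the carbocycle.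

The bond changes are the same for the trifluoromethyl member and the methyl member. C8-C7 breaks and C4-O9 breaks. No new bond joins two atoms that were unbonded on the left-hand side. O9-C7 rises to a double bond. C1-C2 and C3-C5, drawn double on the left, and C8-C1, C8-C3, C2-C4 and C4-C5, drawn single on the left, are all bonds of the benzene ring on the right.

The changed group sits on C2: a trifluoromethyl group in the trifluoromethyl member, a methyl group in the methyl member. On the left-hand side, C2 is a ring double-bond carbon next to C4, an end of the broken C4-O9, and C1 stands between C2 and C8. On the right-hand side, the group stands on the benzene ring, para to C3, with C1 and C4 as its ring neighbours.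

Only the level changes; the reaction energies stay electronic and in the gas phase; either member's reaction energy is a difference between the separate, relaxed molecules of the two sides: right-hand side less left-hand side; structures are not part of the comparison: reactants and products are those optimised at B3LYP-D3(BJ)/def2-SVP for both levels; two reaction energies within 1.0 kcal/mol of each other are too close to call; otherwise the more negative one is named as the lower.

The reaction energies at B3LYP/def2-SVP are -51.7 kcal/mol (the trifluoromethyl member) and -50.3 kcal/mol (the methyl member); the difference comes to 1.4 kcal/mol, and the lower value belongs to the trifluoromethyl member.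

For the reaction energy at B3LYP-D3(BJ)/def2-SVP the calculation returns -46.1 kcal/mol for the trifluoromethyl member and -44.7 kcal/mol for the methyl member, so that the trifluoromethyl member lies 1.4 kcal/mol lower.

The methyl member's reaction energy less the trifluoromethyl member's equals the energy of an exchange on paper, in which the methyl member's reaction runs forwards and the trifluoromethyl member's backwards.

As the level changes, the trifluoromethyl member's reaction energy shifts by +5.6 kcal/mol, the methyl member's by +5.6 kcal/mol; the difference is +1.4 kcal/mol both times: unchanged to the tenth.

For 326 pairs from 245 reactions of the class, this change of level shifts a reaction energy by 5.8 kcal/mol and the difference within a pair by 0.2 kcal/mol, median sizes; in eight pairs out of ten the difference changes by at most 0.4 kcal/mol; a lower member can be named at B3LYP/def2-SVP in 248 pairs: at B3LYP-D3(BJ)/def2-SVP the same member is lower in 236, the other in none, and the call is too close in 12; this pair is part of that count.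

Looking ahead to the next pair of this class, estimate the difference at B3LYP-D3(BJ)/def2-SVP by the one at B3LYP/def2-SVP; eight times out of ten the two lie within 0.4 kcal/mol; in 236 of the 248 ranked pairs the lower member stays the same; the 0.2 kcal/mol of a difference compares with 5.8 kcal/mol for a reaction energy on its own: at least double; the counts compare one setting with the other and give no verdict on either level.

In this pair the difference is the same to the tenth at both settings, within the rule's 0.4 kcal/mol; the ranking is the same both times: the trifluoromethyl member lies lower at B3LYP/def2-SVP and at B3LYP-D3(BJ)/def2-SVP.

How often such an estimate holds was counted on some computed cases of the class; for further cases it may hold less often.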